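The bonds to be made in `Cl[C:5]([CH:9]=[C:4]=[O:8])=[O:6].C[C:10](c1cccc(C(F)(F)F)c1)=[O:3]>>C[C@@:10]1(c2cccc(C(F)(F)F)c2)[O:6][C:5](Cl)=[CH:9][C:4](=[O:8])[O:3]1` are O6-C10 and C4-O3. As drawn, from left to right, this step is a [4+2] cycloaddition of an alpha-oxoketene with a carbonyl compound to a 1,3-dioxin-4-one. The left-hand molecule, `[O:8]=[C:4]=[CH:9][C:5](=[O:6])Cl`, is a ketene with C4 as its ketene carbon and O8 as its oxygen; an acid chloride group stands on C9, and O6 is the carbonyl oxygen of that group, on C5. The right-hand molecule, `C[C:10](=[O:3])c1cccc(C(F)(F)F)c1`, is an aryl methyl ketone, with O3 as the carbonyl oxygen on C10 and a trifluoromethyl group meta to the ketone on the benzene ring. O6-C10 joins the acid chloride's carbonyl oxygen to the ketone's carbonyl carbon, and C4-O3 joins the ketene carbon to the ketone's carbonyl oxygen. Neither molecule loses an atom, and no connection between two atoms is lost. C10-O3 drops to a single bond, O6-C5 drops to a single bond, C9-C4 drops to a single bond, and C5-C9 rises to a double bond. The product, `C[C@:10]1(c2cccc(C(F)(F)F)c2)[O:3][C:4](=[O:8])[CH:9]=[C:5](Cl)[O:6]1`, holds a six-membered ring with two oxygen atoms in it. Chlorine stands on C5 and hydrogen on C9, the two ends of the new double bond. C4 is an ester carbonyl carbon on the product side, with O8 as its carbonyl oxygen. C10 carries the methyl and aryl groups and is bound to both O3 and O6, and the drawing gives it one configuration. The class is one in which two molecules become one; energies, geometries and harmonic frequencies alike come from B3LYP-D3(BJ)/def2-SVP, gas phase; both reaction energies are differences between the separate, relaxed molecules of the two sides, product side less reactant side. The correction of this step is +4.0 kcal/mol: its reaction energy is -17.4 kcal/mol in electronic energy and -13.4 kcal/mol with zero-point energy. Zero-point energy is what vibrations hold even at absolute zero; where two molecules join, part of their translation and rotation turns into new vibrations, which add to the product side's zero-point energy. For the 22,029 computed steps of whatever class in which two molecules become one, the largest with 28 non-hydrogen atoms, around a median of +4.5 kcal/mol, four in five of the corrections lie from +3.4 kcal/mol to +5.6 kcal/mol; so a step of no known class is estimated by its electronic reaction energy plus 4.5 kcal/mol, with 1.1 kcal/mol as the margin. That margin comes from the classes counted, most of them cycloadditions, and holds less often outside them. Counting this class alone, 473 steps give a median correction of +5.1 kcal/mol, four in five between +4.4 kcal/mol and +6.4 kcal/mol; the step told here stands under that range. On a further step of the class the estimate of the reaction energy with zero-point energy is its electronic reaction energy plus 5.1 kcal/mol, give or take 1.3 kcal/mol, that range's farthest reach from its median; it is the correction's spread that the margin measures: how accurate the reaction energy is at this level is another matter. Here the rule by the count of molecules yields -12.9 kcal/mol and the calculation -13.4 kcal/mol: a gap of 0.5 kcal/mol, inside that rule's margin of 1.1 kcal/mol. The class's rule yields -17.4 kcal/mol plus 5.1 kcal/mol, that is -12.3 kcal/mol, and leaves 1.1 kcal/mol to the computed -13.4 kcal/mol: inside the class's margin of 1.3 kcal/mol; on this step the rule by the count of molecules is the closer of the two; a step beyond the end of the class's range that lies nearer the median can still lie inside the class's margin, which is that range's longer side.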